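Which bonds have to be made and broken, and between which labelled atoms, in `C[Si](C)(C)[C:5](=[CH2:2])[N-:8][N+:6]#[C:1]C>>C[Si](C)(C)[C:5]1=[N:8][N:6]=[C:1](C)[CH2:2]1`?

As drawn, from left to right, this step is a 1,5-electrocyclisation of an N-vinyl nitrile imine.

One bond is made outright: C1-C2 forms. No connection between two atoms is broken. The other changes are changes of bond type. C1-N6 is drawn as a triple bond on the left and as a double bond on the right. C5-C2 drops to a single bond. N8-C5 rises to a double bond. The nitrogen-nitrogen bond is drawn single on both sides.

What does the molecule on the left look like? It is an open chain of five heavy atoms, running C2, C5, N8, N6, C1, with the new bond joining the two ends of that chain. N8 carries the formal negative charge and N6 the formal positive charge, and these two nitrogens stand side by side in the middle of the chain.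

What sits at the atoms that react? C2 is a methylene end with two hydrogens and no other group. C5 carries a trimethylsilyl group, bonded through silicon. C1 carries a methyl group and has no hydrogen of its own.

What is new in the molecule on the right? It is a five-membered ring of three carbons and two nitrogens, with no formal charge on any atom. C2 is its one saturated carbon, a methylene between C1 and C5, and C1 and C5 still bear the methyl and trimethylsilyl groups.

On geometries from B3LYP-D3(BJ)/def2-SVP throughout: electronic energies in the gas phase, with barriers from the reactant at its lowest located minimum. From B3LYP/def2-SVP to B3LYP-D3(BJ)/def2-SVP this step's barrier goes from 18.0 kcal/mol to 16.7 kcal/mol: by -1.3 kcal/mol. For that change the class's median is -1.5 kcal/mol over 100 steps computed alike; eight of ten lie between -2.0 kcal/mol and -0.7 kcal/mol; this step lies inside that span. What to allow for on a next step of this class computed alike: 0.8 kcal/mol around the barrier at B3LYP/def2-SVP with the class's median added, as in eight of ten or more of these steps. This step's own sum, 16.5 kcal/mol, misses its barrier at B3LYP-D3(BJ)/def2-SVP by 0.2 kcal/mol: within the allowance; with nothing added the two barriers lie 1.3 kcal/mol apart; this step is one of the 100 steps counted.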